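`C[C:2](=[O:8])[O:7][C@H:1](c1ccccc1F)[CH3:9]`

Which bonds have to be made and broken: H9-O8, H9-C9, C1-O7? You can read them off the reaction as drawn: `C[C:2](=[O:8])[O:7][C@H:1](c1ccccc1F)[CH3:9]>>C[C:2]([OH:8])=[O:7].Fc1ccccc1[CH:1]=[CH2:9]`. As drawn, from left to right, this step is an ester pyrolysis (syn elimination of an acid from a carboxylic or carbonic ester).

Start on the left, with the ester `C[C:2](=[O:8])[O:7][C@@H:1]([CH3:9])c1ccccc1F`. What stands on either side of O7? On one side you find C2, the carbon of the acetate group, which bears a methyl group and the doubly bonded O8. On the other side you find C1, a stereocentre that bears one hydrogen, C9 and a benzene ring. That ring has a fluorine on the carbon next to the one joined to C1. C9 is a methyl carbon, and H9 is one of its three hydrogens.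

Now, where does H9 end up? H9-C9 breaks and H9-O8 forms. O8 now bears the former H9 in the acetic acid `C[C:2](=[O:7])[OH:8]`. What happens at C2? C2-O8 drops to a single bond and O7-C2 rises to a double bond, so O7, which bridged two carbons in the ester, is now the carbonyl oxygen of the acid. And at C1? C1-O7 breaks and C9-C1 rises to a double bond. That new double bond makes `[CH2:9]=[CH:1]c1ccccc1F`, where C1 bears one hydrogen and the ring, and C9 bears two hydrogens. At the saddle point, H9, C9, C1, O7, C2 and O8 form a ring of six atoms.

Gas phase, electronic energies, barriers from the reactant at its lowest located minimum; the geometries come from B3LYP-D3(BJ)/def2-SVP. -2.8 kcal/mol: by so much this step's barrier moves from M06-2X/def2-TZVP, 52.6 kcal/mol, to ωB97M-V/def2-TZVP, 49.8 kcal/mol. Among the 151 steps of its class computed alike the median move is -2.5 kcal/mol; between -2.8 kcal/mol and -1.5 kcal/mol lie eight of ten: this step lies at the lower edge of that span. What to allow for on a next step of this class computed alike: 1.0 kcal/mol around the barrier at M06-2X/def2-TZVP with the class's median added, as in eight of ten or more of these steps. On this step itself 52.6 kcal/mol with the median added gives 50.1 kcal/mol, 0.3 kcal/mol from the 49.8 kcal/mol at ωB97M-V/def2-TZVP: within that allowance; taken as it is, the barrier at M06-2X/def2-TZVP misses that at ωB97M-V/def2-TZVP by 2.8 kcal/mol; this step is itself among the 151 steps counted.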